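As drawn, a trimethylsilyl group and one hydrogen sit on the diazo carbon, and an acetyl group sits on one end of the triple bond: `C[Si](C)(C)[CH:9]=[N+:3]=[N-:8].CC(=O)[C:5]#[CH:4]>>CC(=O)[C:5]1=[CH:4][N:8]=[N:3][C@@H:9]1[Si](C)(C)C`. As drawn, from left to right, this step is a 1,3-dipolar cycloaddition of a diazo compound to an alkyne.

In the diazo compound, C9 carries the silicon, one hydrogen and a double bond to N3. N3 is the middle nitrogen and bears a formal positive charge. N8 is the end nitrogen, bears a formal negative charge and has N3 as its one neighbour. The two alkyne carbons differ. C5 carries the acetyl group, joined through its carbonyl carbon, and C4 is the terminal carbon with one hydrogen. The carbonyl group and the three methyl groups on silicon have no bond that changes in this step.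

Two bonds form. C9-C5 joins the diazo carbon to the alkyne carbon that bears the acetyl group. N8-C4 joins the end nitrogen to the alkyne carbon that bears the hydrogen. C9-N3 drops to a single bond, and C5-C4 drops to a double bond. N3-N8 is drawn as a double bond on both sides of the arrow. No bond breaks as drawn.

The product holds a new five-membered ring made of C9, C5, C4, N8 and N3, and both formal charges are gone. C9 now bears the silyl group and its hydrogen as a saturated ring carbon, drawn with a defined configuration. C5 bears the acetyl group, and C4 bears its hydrogen.

On geometries from B3LYP-D3(BJ)/def2-SVP throughout: electronic energies in the gas phase, with barriers from the separated molecules. The barrier of this step: 5.8 kcal/mol at B3LYP-D3(BJ)/def2-SVP; 11.9 kcal/mol at ωB97M-V/def2-TZVP; the move, +6.1 kcal/mol. For that change the class's median is +3.7 kcal/mol over 226 steps computed alike; eight of ten lie between +2.8 kcal/mol and +6.4 kcal/mol; this step lies inside that span. Add the class's median to a barrier at B3LYP-D3(BJ)/def2-SVP: in eight of ten or more of these steps the sum lay within 2.7 kcal/mol of the barrier at ωB97M-V/def2-TZVP; on a next step of the class allow for as much. Held against this step: the sum, 9.5 kcal/mol, lies 2.4 kcal/mol from the barrier at ωB97M-V/def2-TZVP, 11.9 kcal/mol: inside the allowance.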